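The forecaster had the drawn structures, the list of bonds that change, and the name of the method. It had no geometry and no energy. The reactant is `C[C:3]1(C)[CH2:5][CH:7](O)[NH:8]1`, a four-membered ring made of C3, N8, C7 and C5. C3 bears two methyl groups, C7 bears a hydroxyl group, C5 is a methylene and N8 keeps its hydrogen. The products are `C[C:3](C)=[NH:8]` and `[CH2:5]=[CH:7]O`. Between the two drawings C3-C5 breaks and C7-N8 breaks. The other two ring bonds stay: C3-N8 rises to a double bond, and C7-C5 rises to a double bond. The four reacting atoms are the ring itself, so the transition state is a ring of four atoms.

The forecaster reasoned that splitting a small saturated ring into two unsaturated molecules in one go should be difficult. It argued that the orbitals of the two breaking bonds would overlap poorly with the two new pi bonds. The forecaster thought that trading two sigma bonds for two pi bonds would cost energy, and it expected the opening of the small ring to give some of that back. Weighing the two, the forecaster judged that the transition state would be central.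

On the lengths, the forecaster reasoned that the two methyl groups on C3 would stabilise whatever radical or cationic character builds up there. It expected C3-C5 to be the more stretched of the two breaking bonds for that reason. The forecaster thought that the hydroxyl group would help C7 as C7-N8 loosens, but it held that nitrogen would take up the departing electrons with some reluctance. It expected C7-N8 to be the less stretched one. For the barrier, the forecaster expected the height usual for a thermal opening of this kind, and it thought that the tertiary carbon and the hydroxyl group would take something off.

Now the geometry of the saddle point. The calculation gives lengths of 2.12 Å for C3-C5 and 2.06 Å for C7-N8 at the transition state. A word on terms: by bond order is meant the Wiberg bond order in the IAO basis, by charge the IAO charge, at B3LYP-D3(BJ)/def2-SVP on the data set's geometries. For the two bonds that break, the bond order of C3-C5 at the transition state, 0.36, and that of C7-N8, 0.35, are about the same. On how far each has come: C3-C5 has made 63% of its change in bond order at the transition state, and C7-N8 has made 64% of its change in bond order. The two bonds that remain show up in the calculation as C3-N8 with a bond order of 1.32 and C7-C5 with a bond order of 1.19. Around the ring the calculation puts a charge of 0.29 e on C3, a charge of -0.60 e on N8 and a charge of 0.26 e on C7. The methylene carbon carries a charge of -0.55 e on C5.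

The next question is how high the saddle point stands. On conventions: unless something else is named, an energy here is an electronic energy at B3LYP-D3/TZVP in the gas phase, and a barrier is counted from the reactant as the data set optimised it on its own. The energies are the RGD1 data set's own, at B3LYP-D3/TZVP; the set assigned the saddle point to this reaction with a trained classifier and reports no path followed from it at a DFT level; bond orders and charges are ours, at B3LYP-D3(BJ)/def2-SVP on the data set's geometries. For the ring opening the calculation gives a barrier of 67.8 kcal/mol in electronic energy at B3LYP-D3/TZVP in the gas phase (above the reactant as the data set optimised it on its own). For the step as a whole it gives a reaction energy of 11.1 kcal/mol in electronic energy at B3LYP-D3/TZVP in the gas phase (between the molecules of the two sides, each as the data set optimised it on its own). For the back reaction of the two products it gives a reverse barrier of 56.7 kcal/mol in electronic energy at B3LYP-D3/TZVP in the gas phase (above the separate products, each as the data set optimised it on its own).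

That leaves the four guesses, one at a time. For the carbon-carbon bond, the blind forecast of 2.25 Å for C3-C5 at the transition state came out 0.13 Å too long, which counts as a hit. For the carbon-nitrogen bond, the forecast of 2.05 Å for C7-N8 came out 0.01 Å too short, which counts as a hit. On the look of the saddle point, the blind forecast that the transition state would be central does not hold: the saddle point is late. On the height, the blind forecast of 52.0 kcal/mol for the barrier in electronic energy at B3LYP-D3/TZVP in the gas phase (above the reactant as the data set optimised it on its own) came out 15.8 kcal/mol too low.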